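Read the drawing, `[CH:5]#[N+:2][CH2-:7].CCOC(=O)C[C:1]#[CH:6]>>CCOC(=O)C[C:1]1=[CH:6][CH:5]=[N:2][CH2:7]1`, for the groups on or next to the reacting atoms. As drawn, from left to right, this step is a 1,3-dipolar cycloaddition of a nitrile ylide to an alkyne. Take the ylide: C5 carries one hydrogen and a triple bond to N2, which holds the formal positive charge, and C7 is a methylene end with the formal negative charge, bonded to N2. And the alkyne? C6 is its terminal carbon, with one hydrogen, and C1 is its inner carbon, which carries a methylene group leading on to the ethyl ester group. The ester carbonyl carbon therefore stands two atoms away from C1. Which bonds must form? There are two: C5-C6 joins one end of the ylide to the terminal carbon, and C7-C1 joins its other end to the inner carbon. What is new in the product? You get an uncharged five-membered ring of C1, C6, C5, N2 and C7, in which C1-C6 is a double bond and the ylide's triple bond is now a double bond as well. C7 is now a ring methylene between N2 and C1, and C1 bears the ester side chain.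
Electronic energies in the gas phase, barriers from the separated molecules; both levels on geometries from B3LYP-D3(BJ)/def2-SVP. +1.8 kcal/mol: by so much this step's barrier moves from B3LYP-D3(BJ)/def2-SVP, 5.7 kcal/mol, to B3LYP-D3(BJ)/def2-TZVP, 7.5 kcal/mol. In its class the 415 steps computed alike have a median move of +1.6 kcal/mol; eight of ten are found in the span from +1.3 kcal/mol to +2.2 kcal/mol: this step lies inside that span. Take the barrier at B3LYP-D3(BJ)/def2-SVP of a next step computed alike and add the median of its class; the barrier at B3LYP-D3(BJ)/def2-TZVP should lie within 0.6 kcal/mol of that: it held in eight of ten or more of these steps. Before anything is added, this step's two barriers stand 1.8 kcal/mol apart; the class's median added gives a sum of 7.3 kcal/mol, 0.2 kcal/mol away: within the allowance. This step is one of the 415 steps counted.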